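Notes to self, starting with what is drawn on the ring. In `Cc1ccc(-[n:7]2[n:3][n:8][c:2](C)[n:6]2)cc1` a para-tolyl group sits on N7 and a methyl group on C2; these are the two substituents, and the other ring atoms, N3, N8 and N6, carry nothing beyond their ring bonds. The step as drawn, with labels: `Cc1ccc(-[n:7]2[n:3][n:8][c:2](C)[n:6]2)cc1>>Cc1ccc([N-:7][N+:6]#[C:2]C)cc1.[N:3]#[N:8]`.

As drawn, from left to right, this step is a loss of dinitrogen from a 2,5-disubstituted tetrazole to a nitrile imine.

Walking round the ring: it has five members, four nitrogens and one carbon, in the order N7, N3, N8, C2, N6 and back to N7. N3 and N8 are neighbours, and the two substituted atoms flank that pair: N3 is bonded to N7, which bears the para-tolyl group, and N8 is bonded to C2, which bears the methyl group. N6 lies between C2 and N7 on the other path round the ring. All five ring atoms are reacting atoms; the labels stop at the ring.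

Two bonds break: C2-N8 and N7-N3. These are exactly the two ring bonds that tie the N3 and N8 pair to the rest of the molecule. Nothing new joins two atoms that were apart in the ring. One molecule stands on the left and two on the right.

Breaking both bonds opens the ring. The pair N3 and N8 stands alone as `[N:3]#[N:8]`, with N3-N8 now a triple bond. The rest is the open chain `C[C:2]#[N+:6][N-:7]c1ccc(C)cc1`, where C2-N6 is a triple bond and N6 bears a formal plus charge. N7 bears a formal minus charge and has just two neighbours, N6 and the para-tolyl group. C2 has N6 and its methyl group.

In this class one molecule passes through the saddle point; level, geometries and harmonic frequencies: B3LYP-D3(BJ)/def2-SVP; an ideal gas, 298.15 K, 1 atm; barriers count from the minimum at the reactant end of the path. The Gibbs free energy of activation is the electronic barrier plus the changes in zero-point energy and thermal enthalpy, plus the entropy term, which is minus the temperature times the change in entropy. A correction of -4.9 kcal/mol leads from 39.7 kcal/mol in electronic energy to 34.8 kcal/mol in free energy. The entropy term alone comes to -1.9 kcal/mol: a single molecule keeps its translation and nearly all its rotation on the way to the saddle point. 56 reactions counted for the class: a median correction of -4.3 kcal/mol, four in five between -4.9 kcal/mol and -3.9 kcal/mol; here it lies at the lower end of that range. What to try on a further reaction of the class: take off 4.3 kcal/mol, allow a margin of 0.6 kcal/mol; at least four cases in five stayed inside that. 39.7 kcal/mol less 4.3 kcal/mol leaves 35.4 kcal/mol; computed: 34.8 kcal/mol; the gap, 0.6 kcal/mol, lies inside the margin.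

How often such an estimate holds was counted on some computed cases of the class; for further cases it may hold less often.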